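`Fc1c(F)c(F)c([B:3](c2c(F)c(F)c(F)c(F)c2F)[CH2:1][C:9]#[N:8])c(F)c1F`

Boron B3 holds two pentafluorophenyl rings and a methylene carbon, C1, and C1 carries the cyano group, C9 triple-bonded to N8. The step as drawn runs `Fc1c(F)c(F)c([B:3](c2c(F)c(F)c(F)c(F)c2F)[CH2:1][C:9]#[N:8])c(F)c1F>>Fc1c(F)c(F)c([B:3](c2c(F)c(F)c(F)c(F)c2F)[N:8]=[C:9]=[CH2:1])c(F)c1F`. On the left, B3 and N8 are joined only through C1 and C9. On the right, boron sits on N8, and C1 is a terminal methylene. B3-N8 forms and B3-C1 breaks. C1-C9 rises to a double bond, and C9-N8 is drawn as a triple bond on the left and a double bond on the right. The two rings stay on boron from left to right. Boron has three neighbours at both ends: two ring carbons and C1 on the left, two ring carbons and N8 on the right.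

As drawn, from left to right, this step is a 1,3 shift of boron from carbon to nitrogen in alpha-boryl nitriles.

The saddle point and the minima on both sides were optimised at B3LYP-D3(BJ)/def2-SVP in the gas phase. Every other level in this text is a single point on those structures. For someone planning around this compound, the open questions are plain. How high is the barrier for boron to cross from C1 to N8? How far apart do the levels put that number? Where does the product lie against the reactant at each of them?

Barriers are counted from the reactant at its lowest located minimum; unless something else is named they are given in electronic energy, in the gas phase, at B3LYP-D3(BJ)/def2-SVP. The calculation starts from a barrier above the reactant at its lowest located minimum, in electronic energy at B3LYP-D3(BJ)/def2-SVP in the gas phase that comes to 26.3 kcal/mol. On the same structures, the next entry is a barrier above the reactant at its lowest located minimum, in electronic energy at B3LYP/def2-SVP//B3LYP-D3(BJ)/def2-SVP in the gas phase that comes to 27.8 kcal/mol. Another functional on that basis set brings a barrier above the reactant at its lowest located minimum, in electronic energy at PBE0-D3(BJ)/def2-SVP//B3LYP-D3(BJ)/def2-SVP in the gas phase that comes to 22.7 kcal/mol. A second basis set with that functional brings a barrier above the reactant at its lowest located minimum, in electronic energy at PBE0-D3(BJ)/def2-TZVP//B3LYP-D3(BJ)/def2-SVP in the gas phase that comes to 24.2 kcal/mol. A third functional on the second basis set brings a barrier above the reactant at its lowest located minimum, in electronic energy at ωB97M-V/def2-TZVP//B3LYP-D3(BJ)/def2-SVP in the gas phase that comes to 25.6 kcal/mol.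

Now the two ends of the step. The starting entry here is a -8.2 kcal/mol reaction energy between the reactant and the product, each at its lowest located minimum, in electronic energy at B3LYP-D3(BJ)/def2-SVP in the gas phase. Next stands a -9.9 kcal/mol reaction energy between the reactant and the product, each at its lowest located minimum, in electronic energy at B3LYP/def2-SVP//B3LYP-D3(BJ)/def2-SVP in the gas phase. The second functional brings a -7.5 kcal/mol reaction energy between the reactant and the product, each at its lowest located minimum, in electronic energy at PBE0-D3(BJ)/def2-SVP//B3LYP-D3(BJ)/def2-SVP in the gas phase. Its second basis set brings a -5.5 kcal/mol reaction energy between the reactant and the product, each at its lowest located minimum, in electronic energy at PBE0-D3(BJ)/def2-TZVP//B3LYP-D3(BJ)/def2-SVP in the gas phase. The third functional brings a -1.4 kcal/mol reaction energy between the reactant and the product, each at its lowest located minimum, in electronic energy at ωB97M-V/def2-TZVP//B3LYP-D3(BJ)/def2-SVP in the gas phase.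

Back to the barrier, set against the level of the geometry. The dispersion term comes first: at B3LYP-D3(BJ)/def2-SVP, in electronic energy, the D3(BJ) dispersion term lowers the barrier, counted from the reactant at its lowest located minimum, by 1.5 kcal/mol. On the first basis set, from B3LYP-D3(BJ)/def2-SVP to PBE0-D3(BJ)/def2-SVP//B3LYP-D3(BJ)/def2-SVP the barrier, counted from the reactant at its lowest located minimum, falls by 3.6 kcal/mol; both barriers are in electronic energy in the gas phase. On the second basis set, from B3LYP-D3(BJ)/def2-SVP to PBE0-D3(BJ)/def2-TZVP//B3LYP-D3(BJ)/def2-SVP the barrier, counted from the reactant at its lowest located minimum, falls by 2.1 kcal/mol; both barriers are in electronic energy in the gas phase. With the third functional, from B3LYP-D3(BJ)/def2-SVP to ωB97M-V/def2-TZVP//B3LYP-D3(BJ)/def2-SVP the barrier, counted from the reactant at its lowest located minimum, moves by 0.7 kcal/mol, which counts as about the same; both barriers are in electronic energy in the gas phase.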